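In `C[C@@H](O)[CH2:9][NH:6][CH:3]=[O:8]` the nitrogen N6 carries a hydrogen, the methylene carbon C9 and the formyl carbon C3. C3 bears one hydrogen and is doubly bonded to the oxygen O8. On its other side C9 is joined to a carbon that holds a hydroxyl group and a methyl group; that stereocentre is drawn the same way in reactant and product and takes no part in the step.

What has to change to reach `[H]/[N:6]=[CH:3]/[O:8][CH2:9][C@@H](C)O`? The methylene group moves from nitrogen to oxygen. C9-N6 breaks and C9-O8 forms. N6-C3 rises to a double bond, and C3-O8 drops to a single bond. N6 keeps its hydrogen throughout.

Which shape does the saddle point take? C9 is tied to N6 and reaches for O8, while C3 links these two atoms, and at the saddle point the reacting atoms C9, N6, C3 and O8 form a ring of four atoms. The saddle point and the minima on both sides of it were optimised at B3LYP-D3(BJ)/def2-SVP in the gas phase; every other level named below is a single point on those geometries.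

How high is the climb through such a ring, and how far does the answer depend on the level that is asked? Before any energy the convention needs saying: what follows is electronic energy at B3LYP-D3(BJ)/def2-SVP in the gas phase wherever nothing else is named, with each barrier counted from the minimum at the reactant end of the path.

What does the dispersion term contribute at the geometry's own level? In the calculation, at B3LYP-D3(BJ)/def2-SVP, in electronic energy, the D3(BJ) dispersion term moves the barrier, counted from the minimum at the reactant end of the path, by 0.2 kcal/mol, which counts as about the same.

What happens on changing to the next level? Here going from B3LYP-D3(BJ)/def2-SVP to M06-2X/def2-TZVP//B3LYP-D3(BJ)/def2-SVP, in electronic energy in the gas phase, raises the barrier, counted from the minimum at the reactant end of the path, by 3.8 kcal/mol.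

And the remaining level? For this saddle point, going from B3LYP-D3(BJ)/def2-SVP to ωB97M-V/def2-TZVP//B3LYP-D3(BJ)/def2-SVP, in electronic energy in the gas phase, moves the barrier, counted from the minimum at the reactant end of the path, by 0.5 kcal/mol, which counts as about the same.

With the shifts told, what are the barriers themselves for the migration of the methylene group? As computed, on the geometries optimised at B3LYP-D3(BJ)/def2-SVP, the saddle point's and those of the minima on both sides, the barrier in electronic energy above the minimum at the reactant end of the path in the gas phase comes to 70.6 kcal/mol at B3LYP-D3(BJ)/def2-SVP, 70.8 kcal/mol at B3LYP/def2-SVP, 74.4 kcal/mol at M06-2X/def2-TZVP and 71.1 kcal/mol at ωB97M-V/def2-TZVP.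

Where does the product minimum lie with respect to the reactant minimum? At the geometry's own level the step has a reaction energy of 21.1 kcal/mol in electronic energy between the minima at the two ends of the path at B3LYP-D3(BJ)/def2-SVP in the gas phase. With the dispersion term left out, the result is a reaction energy of 20.6 kcal/mol in electronic energy between the minima at the two ends of the path at B3LYP/def2-SVP//B3LYP-D3(BJ)/def2-SVP in the gas phase. The next single points yield a reaction energy of 16.3 kcal/mol in electronic energy between the minima at the two ends of the path at M06-2X/def2-TZVP//B3LYP-D3(BJ)/def2-SVP in the gas phase. The last set of single points comes to a reaction energy of 17.3 kcal/mol in electronic energy between the minima at the two ends of the path at ωB97M-V/def2-TZVP//B3LYP-D3(BJ)/def2-SVP in the gas phase.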